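Look at the reactant, `C[CH2:4][NH:3][CH:8](N)[NH:1]N`, and start with what sits around the reacting atoms. C8 carries three nitrogen atoms: an amino group, the hydrazino nitrogen N1 and the secondary amine nitrogen N3. On the other side of N3 stands C4, which bears a methyl group and the hydrogen H4. What has to happen? The products are `C/[CH:4]=[NH+:3]/[CH-:8]N` and hydrazine, `N[NH2:1]`. C8-N1 breaks, C4-H4 breaks, and N1-H4 forms, so the hydrazine leaves with a hydrogen taken from C4. As drawn, C4-N3 rises to a double bond, N3 takes a formal positive charge and C8 a formal negative one. At the transition state the reacting atoms H4, C4, N3, C8 and N1 form a ring of five atoms.

What would you say from the structures alone? A forecaster who saw no number reasoned that the nitrogen atoms on C8 push electron density into that carbon, so that loosening the bond to the departing nitrogen should cost comparatively little at the outset. It reasoned that N1 would become able to accept the hydrogen only once it had moved away, so the hydrogen transfer should come behind the heavy-atom cleavage. The forecaster pictured two recognisable stages through a single saddle point. The forecaster judged the charge-separated product to be high in energy, so the transition state should lie late. The small ring, the poor acceptor nitrogen and that product should, in the forecaster's view, make the barrier high.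

Now you follow the path itself. Two conventions come in here. For the energies, what follows is electronic energy at B3LYP-D3(BJ)/def2-SVP in the gas phase wherever nothing else is named, with each barrier counted from the minimum at the reactant end of the path. For the bonds, by bond order is meant the Wiberg bond order in the IAO basis, by charge the IAO charge.

Where does the top of the path lie, and where do the three bonds stand there? Look at the hydrogen between C4 and N1 and at the distance from C8 to the leaving nitrogen: 49% into the stretch of the path in which the bonds change, the electronic energy at B3LYP-D3(BJ)/def2-SVP in the gas phase stands at 62.0 kcal/mol above the minimum at the reactant end of the path; N1-H4 is 1.19 Å long (bond order 0.58), C8-N1 is 2.15 Å long (0.29), C4-H4 is 1.59 Å long (0.36). The calculation gives a barrier in electronic energy above the minimum at the reactant end of the path at B3LYP-D3(BJ)/def2-SVP in the gas phase that comes to 62.0 kcal/mol. On the same geometry, a second level yields a barrier in electronic energy above the minimum at the reactant end of the path at ωB97M-V/def2-TZVP//B3LYP-D3(BJ)/def2-SVP in the gas phase that comes to 68.6 kcal/mol. On the height, then: the blind forecast of 42.0 kcal/mol for the barrier in electronic energy above the minimum at the reactant end of the path at B3LYP-D3(BJ)/def2-SVP in the gas phase was 20.0 kcal/mol too low.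

How is the position of that saddle point to be judged? The blind forecast that the transition state would be late holds: judged by how far the bond changes have come, the transition state is late.

Next, ask about the two bonds that share the hydrogen. Here the computed path is clear: along the path N1-H4 and C4-H4 change together. And the heavy-atom bond against the bond from C4 to hydrogen? The blind forecast that C8-N1 would change before C4-H4 along the path has the numbers leaning its way: the bond orders at the transition state put C8-N1 ahead, though not by enough on every measure for a firm call. As for the shape of the path as a whole, the forecast that the path would run in two stages does not hold: along the path the bonds change in one stage.

Finally, go on to the product end and look at whether the hydrazine has come free and what the energy is there: 98% into the stretch of the path in which the bonds change, the electronic energy at B3LYP-D3(BJ)/def2-SVP in the gas phase stands at 51.1 kcal/mol above the minimum at the reactant end of the path; N1-H4 is 1.04 Å long (bond order 0.85), C8-N1 is 2.74 Å long (0.03), C4-H4 is 2.11 Å long (0.07).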